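B: How high is the barrier for this step, `C[N:3](C)[C:4][CH2:9]Oc1ccccc1>>C[N:3](C)/[CH:4]=[CH:9]\Oc1ccccc1`?

A: The step drawn here, read from left to right, is a 1,2-shift of hydrogen in a singlet carbene.

B: Start from the drawing. What has to change?

A: In the reactant, C4 is the carbene carbon, bonded to N3 and C9 and to nothing else. N3 bears two methyl groups. C9 bears H9, a second hydrogen and the phenoxy oxygen. One bond forms, H9-C4, and one breaks, H9-C9. C9-C4 rises to a double bond in the product.

B: And N3-C4? It is drawn single on both sides.

A: Keep that one open for the saddle point. Other questions are open too: where does the hydrogen sit between the two carbons, how far have its two bonds moved there, and how does charge sit on the atoms involved?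

B: Take the geometry. How long are the two bonds to H9 at the saddle point?

A: The optimised structure has lengths of 1.34 Å for H9-C4 and 1.35 Å for H9-C9 at the transition state.

B: Measured against what?

A: The settled bonds at the two ends are H9-C9 at 1.11 Å at the reactant end of the path and H9-C4 at 1.09 Å at the product end of the path.

B: How far has each bond come in bond order?

A: Bond orders are Wiberg bond orders in the IAO basis and charges are IAO charges, at B3LYP-D3(BJ)/def2-SVP. H9-C4 stands at 45% of its change in bond order at the transition state, and H9-C9 stands at 51% of its change in bond order. The two forming and breaking bonds have made 48% of their change in bond order on average, with a synchronicity of 0.94 at the transition state.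

B: Where does that put the saddle point between the two ends, and is a further stage hidden along the path?

A: The saddle point is central, and the path has a single stage.

B: Now the heavy atoms. What do C9-C4 and N3-C4 look like there?

A: The saddle point carries a bond order of 1.42 for C9-C4 at the transition state and a bond order of 1.35 for N3-C4.

B: What charges do H9 and its two carbons carry as the hydrogen moves?

A: Compare each atom at the two points. H9 shows a charge of 0.15 e on H9 at the reactant end of the path and then a charge of 0.19 e on H9 at the transition state. C9 shows a charge of -0.08 e on C9 at the reactant end of the path and then a charge of -0.03 e on C9 at the transition state. C4 shows a charge of -0.20 e on C4 at the reactant end of the path and then a charge of -0.23 e on C4 at the transition state.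

B: That leaves the opening question.

A: Energies are given in free energy (harmonic, 1 M) at ωB97M-V/def2-TZVP//B3LYP-D3(BJ)/def2-SVP in the gas phase, unless something else is named, and a barrier is counted from the minimum at the reactant end of the path. For this step the calculation gives a 23.3 kcal/mol barrier in free energy (harmonic, 1 M) above the minimum at the reactant end of the path at ωB97M-V/def2-TZVP//B3LYP-D3(BJ)/def2-SVP in the gas phase.

B: And where does the step end?

A: It ends with a reaction energy of -29.6 kcal/mol in free energy (harmonic, 1 M) between the minima at the two ends of the path at ωB97M-V/def2-TZVP//B3LYP-D3(BJ)/def2-SVP in the gas phase.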